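How high is the barrier between the two forms of this amide? Begin with the drawing: `n1n(c[cH:7][c:3]1[NH:2][C:8]([c:1]1[n:5]cn(Cc2cccc(C(F)(F)F)c2)n1)=[O:4])C`. The moving part is C8-N2, the bond from the carbonyl carbon C8, which bears O4, to N2, which bears H2. Beyond C8 sits a triazole ring, attached through C1 and holding N5, with a benzyl group on another ring nitrogen and a trifluoromethyl group on the benzene ring of that benzyl group. Beyond N2 sits a pyrazole ring, attached through C3, with C7 bonded to C3 and a methyl group on a ring nitrogen. The step is a turn about the bond from carbon to nitrogen of an N-aryl amide. A full answer has to follow the atoms of these rings as well as the axis. The source of both energies and geometries is a neural network potential named OrbMol v2.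

A forecaster was given the drawing, the type of step and a note on the start, and no number. It took the start, with H2 on the side of O4, to be the unusual form, in which the pyrazole ring was pushed back against the triazole ring, and it reasoned that this crowding probably twisted the structure and weakened conjugation while the ring nitrogens repelled each other. The end it read as the usual amide geometry, with H2 reaching toward N5 on the triazole side and the pyrazole lying flat, its hydrogen on C7 near O4, and it judged that these contacts added to the ordinary preference of amides for this form. At the saddle point, it reasoned, the nitrogen lone pair left the carbonyl and the nitrogen pyramidalised. The electron-poor triazole made the carbonyl a good acceptor, which raised the cost, while the pyrazole competed for the lone pair and partly compensated. It estimated the barrier from the stable form and subtracted the energy difference between the ends to reach its figure from the start. It also judged that C8-N2 lengthened toward the saddle point as its double-bond character was lost.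

Now the calculation, beginning with the atoms around the bond. The side of O4 is held by H2 at the outset and by C3 at the finish. The torsion angle O4-C8-N2-H2 runs from about 10° through 65° at the top to about 180°. At the outset the torsion O4-C8-N2-C3 is about -170°, at the top -61°, at the finish about 0°. At the top H2 and C3 straddle the carbonyl plane and lean toward O4. C8-N2 goes from 1.36 Å through 1.44 Å at the top to 1.36 Å. The guess of 1.43 Å for the axis at the transition state lay 0.01 Å too short. At the top the angle sum at N2 comes to about 335°; it is 360° at the outset and 360° at the finish. C8-C1 goes from 1.50 Å through 1.49 Å at the top to 1.50 Å. The group joined through C3-N2 turns as well: the tilt about C3-N2, counted from flat, goes from about 35° at the outset to about 45° at the top and to about 0° at the finish. A turn about C8-C1 comes with the motion: at the outset the departure from flat about C8-C1 is about 55°, at the top about 0°, at the finish about 0°. At the top the distance H2···N5 reads 3.5 Å; it is 4.0 Å at the outset and 2.3 Å at the finish. OrbMol v2 was built to copy ωB97M-V/def2-TZVPD. The energies of these forms come from that same calculation. Numbers mean gas-phase electronic energy, measured from the starting minimum. The path crosses a saddle point 14.4 kcal/mol above the start. A single starting conformer stands behind the barrier. For the barrier the guess came to 12.5 kcal/mol, 1.9 kcal/mol too low. The second minimum sits 7.8 kcal/mol below the first, which leaves a barrier of 22.2 kcal/mol for the way back. On the end minus the start the forecaster named -6.5 kcal/mol, which is 1.3 kcal/mol too high. Just one of the two ways over the top was followed.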